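Read as drawn, `C[C:11]1=[CH:4][C@H:10]2[C:7](=O)[O:9][C@@H:3]1[C:1](c1ccco1)=[CH:5]2>>C[c:11]1[cH:4][cH:10][cH:5][c:1](-c2ccco2)[cH:3]1.O=[C:7]=[O:9]` has its two substituents, the methyl group and the furan ring, beside one and the same reacting atom. C3 carries a hydrogen and the lactone oxygen O9, and its carbon neighbours are C11, which bears the methyl group, and C1, which bears the furan ring through the ring carbon next to the furan oxygen. C10 carries a hydrogen and the carbonyl carbon C7, and its other neighbours, C4 and C5, each bear a hydrogen alone. C7 holds the carbonyl oxygen, and O9 links C7 to C3.

The step drawn here, read from left to right, is a retro-Diels-Alder loss of carbon dioxide from the bicyclic adduct of a 2-pyrone and an alkyne.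

What is the skeleton of this reactant? Three two-atom bridges join the bridgeheads C3 and C10: C11 and C4, C1 and C5, C7 and O9. The two carbon bridges each hold a drawn double bond, C4-C11 and C5-C1. These two bridges close a six-membered carbocycle through C3, C11, C4, C10, C5 and C1.

Which bonds break? Two: C10-C7 and C3-O9. Both tie the bridge of C7 and O9 to the bridgeheads, and with them gone that bridge leaves as a whole, as carbon dioxide, `O=[C:7]=[O:9]`. O9-C7 rises to a double bond in that molecule, so both oxygens stand doubly bonded on C7.

What becomes of the six remaining ring carbons? They make the benzene ring of `C[c:11]1[cH:4][cH:10][cH:5][c:1](-c2ccco2)[cH:3]1`. C10-C4, C10-C5, C11-C3 and C3-C1 are drawn single in the reactant and gain double-bond character in that ring. C4-C11 and C5-C1, drawn double in the reactant, end as bonds of the same benzene ring. The bridgeheads C3 and C10 each keep their hydrogen and become ring atoms like the others.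

Where do the groups end up? The methyl group stays on C11 and the furan ring stays on C1. C3 stands between these two carbons, so the two groups are meta to each other on the benzene ring. The furan ring, with its own oxygen, comes through the step as drawn in the reactant.

At B3LYP-D3(BJ)/def2-SVP in the gas phase: electronic energies, counted from the minimum at the reactant end of the path; a bond's progress is the share made of its change in Wiberg bond order between the path's two ends. 16.4 kcal/mol is the barrier, -49.9 kcal/mol the reaction energy. The saddle point has C10-C7 at 1.76 Å (bond order 0.64) and C3-O9 at 1.93 Å (bond order 0.45).

The 372 steps of its class, computed alike, have a median of 39% for how far the two breaking bonds have come at the saddle point, and eight of ten lie between 36% and 41%; here it is 40% on the mean: this step lies at the upper edge of that span, within a point of its end. Cut in two at their median reaction energy, -53.4 kcal/mol, these steps stand so: the more downhill half has its saddle points at a median of 39%, the other half at 39%: within a point of each other: in this class the two halves do not part; this step is of the less downhill half. Three classes, computed alike and ordered by their median reaction energies, each with that median and, behind it, the median of how far the bonds have come at its saddle points: this step's class, 372 steps: -53.4 kcal/mol, 39%; a 1,3-dipolar cycloaddition of a nitrile oxide to an alkene, 1,493 steps: -34.6 kcal/mol, 26%; a 1,3-dipolar cycloaddition of a nitrone to a carbonyl group, 35 steps: -6.6 kcal/mol, 47%.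

In 0 of every 100 steps of this step's class the bond that stands in C10-C7's place is further along at the saddle point than the one in C3-O9's, in 83 the other way round; in 17 the two are level or no call can be made; in this step C3-O9 is the further along. On a next step of this step's class allow for 3 points to either side of the class's median: eight of ten or more of its steps lie within that. At the more reliable ωB97M-V/def2-TZVP the median reaction energy for the 1,3-dipolar cycloaddition of a nitrile oxide to an alkene would be about -45 kcal/mol in place of -34.6 kcal/mol.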